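In `C[Si](C)(C)/[CH:9]=[CH:3]/[CH:5]=[CH2:2].FC[CH:4]=[O:7]>>C[Si](C)(C)[C@@H:9]1[CH:3]=[CH:5][CH2:2][O:7][C@@H:4]1CF`, the bonds to make are C9-C4 and C2-O7. C4-O7 drops to a single bond, and so do C9-C3 and C5-C2. C3-C5 rises to a double bond, so the product keeps its one carbon-carbon double bond between C3 and C5. The trimethylsilyl group stays on C9 and the fluoromethyl group stays on C4. Those two groups end up on neighbouring carbons of the product's ring, a ring of six atoms: C9, C3, C5, C2, O7, C4. As drawn, from left to right, this step is a hetero-Diels-Alder reaction of a diene with a heterodienophile.

The saddle point of this step is the endo one, and its reacting atoms form a ring of six atoms. That saddle point and the minima on both sides were optimised at B3LYP-D3(BJ)/def2-SVP. Every other level here is a single point on those same structures, and I need to keep that straight whenever I quote one of these numbers. Open questions: how high is the barrier at the level of the optimisation? What does each of the other levels do to it? And what is the reaction energy at each level?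

For these notes, energies are given in electronic energy at B3LYP-D3(BJ)/def2-SVP in the gas phase and a barrier is counted from the separated molecules, unless something else is named.

Shifts go down ahead of the barriers themselves. Start with the level that changes the basis set and keeps the rest, where from B3LYP-D3(BJ)/def2-SVP to B3LYP-D3(BJ)/def2-TZVP//B3LYP-D3(BJ)/def2-SVP the barrier, counted from the separated molecules, rises by 6.6 kcal/mol; both barriers are in electronic energy in the gas phase. For the second of the single-point levels, from B3LYP-D3(BJ)/def2-SVP to M06-2X/def2-TZVP//B3LYP-D3(BJ)/def2-SVP the barrier, counted from the separated molecules, rises by 7.3 kcal/mol; both barriers are in electronic energy in the gas phase. For the third, from B3LYP-D3(BJ)/def2-SVP to PBE0-D3(BJ)/def2-TZVP//B3LYP-D3(BJ)/def2-SVP the barrier, counted from the separated molecules, rises by 3.7 kcal/mol; both barriers are in electronic energy in the gas phase. For the fourth, from B3LYP-D3(BJ)/def2-SVP to ωB97M-V/def2-TZVP//B3LYP-D3(BJ)/def2-SVP the barrier, counted from the separated molecules, rises by 7.9 kcal/mol; both barriers are in electronic energy in the gas phase. As for the heights themselves, one set of structures, the saddle point and the minima on both sides as optimised at B3LYP-D3(BJ)/def2-SVP, gives a barrier in electronic energy above the separated molecules in the gas phase of 14.0 kcal/mol at B3LYP-D3(BJ)/def2-SVP, 20.6 kcal/mol at B3LYP-D3(BJ)/def2-TZVP, 21.3 kcal/mol at M06-2X/def2-TZVP, 17.7 kcal/mol at PBE0-D3(BJ)/def2-TZVP and 21.9 kcal/mol at ωB97M-V/def2-TZVP.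

That leaves the overall step, from the diene and the aldehyde to the ring, taken through the levels in the same order. The step comes out with a -29.8 kcal/mol reaction energy at B3LYP-D3(BJ)/def2-SVP in the gas phase, in electronic energy, between the separate, relaxed molecules of the two sides. The same step carries a -20.4 kcal/mol reaction energy at B3LYP-D3(BJ)/def2-TZVP//B3LYP-D3(BJ)/def2-SVP in the gas phase, in electronic energy, between the separate, relaxed molecules of the two sides. Alongside that stands a -29.5 kcal/mol reaction energy at M06-2X/def2-TZVP//B3LYP-D3(BJ)/def2-SVP in the gas phase, in electronic energy, between the separate, relaxed molecules of the two sides. Next comes a -30.4 kcal/mol reaction energy at PBE0-D3(BJ)/def2-TZVP//B3LYP-D3(BJ)/def2-SVP in the gas phase, in electronic energy, between the separate, relaxed molecules of the two sides. Finally, the step has a -28.3 kcal/mol reaction energy at ωB97M-V/def2-TZVP//B3LYP-D3(BJ)/def2-SVP in the gas phase, in electronic energy, between the separate, relaxed molecules of the two sides.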